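`c1ccc([C:5]#[N+:4][CH2-:9])cc1.Fc1c(F)c(F)c([C:1]#[CH:2])c(F)c1F>>Fc1c(F)c(F)c([C:1]2=[CH:2][CH2:9][N:4]=[C:5]2c2ccccc2)c(F)c1F`

`c1ccc([C:5]#[N+:4][CH2-:9])cc1.Fc1cc(F)cc([C:1]#[CH:2])c1>>Fc1cc(F)cc([C:1]2=[CH:2][CH2:9][N:4]=[C:5]2c2ccccc2)c1`

The two reactions drawn here belong to one class: read from left to right, each is a 1,3-dipolar cycloaddition of a nitrile ylide to an alkyne.

The pentafluorophenyl member and the 3,5-difluorophenyl member share one partner, the nitrile ylide `[CH2-:9][N+:4]#[C:5]c1ccccc1`. Reading along its chain, a phenyl ring sits on carbon C5, C5 is joined to the nitrogen N4, and N4 carries the methylene end C9. As drawn, N4 has the formal plus charge and C9 the formal minus charge. The other partner in each reaction is an alkyne with a hydrogen on C2 and an aryl ring on C1.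

The bond changes are the same in both reactions. C5-C1 forms and C9-C2 forms, and no bond breaks outright. C1-C2 is drawn triple in the alkyne and double in the product.

The one change is the aryl ring on C1, an atom that gains a bond. In the pentafluorophenyl member, `[CH:2]#[C:1]c1c(F)c(F)c(F)c(F)c1F`, all five free ring positions carry fluorine. In the 3,5-difluorophenyl member, `[CH:2]#[C:1]c1cc(F)cc(F)c1`, fluorine sits on the two ring carbons meta to the alkyne, and the other three free positions carry hydrogen. The fluorines are all further off, on the ring carbons beyond the one bonded to C1.

Each product is a five-membered ring of four carbons and one nitrogen: `Fc1c(F)c(F)c([C:1]2=[CH:2][CH2:9][N:4]=[C:5]2c2ccccc2)c(F)c1F` and `Fc1cc(F)cc([C:1]2=[CH:2][CH2:9][N:4]=[C:5]2c2ccccc2)c1`. The ring runs C1, C2, C9, N4, C5 and back to C1, with a second double bond between N4 and C5. C9 is the ring's methylene, the phenyl ring stays on C5, and the aryl ring stays on C1.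

One set of geometries, from B3LYP-D3(BJ)/def2-SVP, serves both levels; all barriers here are electronic energies in the gas phase; a barrier means, for both members, the height above the separated molecules; at 1.0 kcal/mol or less a gap counts as too close to call.

The barriers at M06-2X/def2-TZVP are 3.2 kcal/mol for the pentafluorophenyl member and 6.3 kcal/mol for the 3,5-difluorophenyl member; between the two lies a gap of 3.1 kcal/mol, the pentafluorophenyl member being the lower.

The pentafluorophenyl member comes to a barrier of 4.1 kcal/mol at ωB97M-V/def2-TZVP, the 3,5-difluorophenyl member to one of 7.2 kcal/mol, a gap of 3.1 kcal/mol with the pentafluorophenyl member as the lower.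

Going from M06-2X/def2-TZVP to ωB97M-V/def2-TZVP, the barrier of the pentafluorophenyl member moves by +0.9 kcal/mol, that of the 3,5-difluorophenyl member by +0.9 kcal/mol; the gap, the 3,5-difluorophenyl member's barrier less the pentafluorophenyl member's, stays at +3.1 kcal/mol: unchanged to the tenth.

Taking the counted pairs of the class together, 173 pairs of 185 reactions, the same change of level moves a barrier by 0.4 kcal/mol in the median and a pair's gap by 0.2 kcal/mol, sizes without sign; eight of ten gaps move by 0.3 kcal/mol or less; among the 101 pairs with a called gap at M06-2X/def2-TZVP the order is the same at ωB97M-V/def2-TZVP for 97, the other way round for none and too close to call for 4; this pair is one of those counted.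

As for a further pair of this class, the gap at ωB97M-V/def2-TZVP is estimated as the gap at M06-2X/def2-TZVP, plus or minus 0.3 kcal/mol in eight cases of ten; against a gap's 0.2 kcal/mol, a barrier's own median move is 0.4 kcal/mol: twice as much or more; how true either level is lies outside these numbers.

The gap of this pair moves by 0.0 kcal/mol, which lies within the 0.3 kcal/mol that covers eight cases of ten; the order of the two holds, with the pentafluorophenyl member the lower at M06-2X/def2-TZVP as at ωB97M-V/def2-TZVP.

How often such an estimate holds was counted on some computed cases of the class; for further cases it may hold less often.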